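Look at what sits on and next to the reacting atoms in `CC(C)(C)/[CH:6]=[C:1](\Cl)C(=[OH+])[CH:9]=[CH2:4]>>CC(C)(C)[C@@H:6]1[CH2:4][CH+:9]C(O)=[C:1]1Cl`. A tert-butyl group and one hydrogen sit on C6, a chlorine sits on C1, and C9 carries one hydrogen, while C4 is a methylene end with two hydrogens. The step drawn here, read from left to right, is a Nazarov cyclisation.

What is the reactant, then? It is an open-chain cation. Its formal positive charge stands on an oxygen that also bears a hydrogen, and this oxygen is doubly bonded to an unlabelled carbon. That carbon stands in the middle of a stretch of five carbons and links two carbon-carbon double bonds: C1-C6 on one side, C4-C9 on the other. The chlorine on C1 therefore stands right next to the oxygen-bearing carbon, and the tert-butyl group stands at one end of the stretch.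

Which atoms meet? C4 and C6, the two ends of that stretch, so C4-C6 forms. And what becomes of the double bonds? C1-C6 drops to a single bond, and C4-C9 drops to a single bond.

What is new in the product? A five-membered ring of carbon atoms, closed by the new bond. C6 is now a stereocentre with its hydrogen and tert-butyl group, and C4 is a ring methylene. C9 bears the formal positive charge, and the oxygen-bearing carbon now has a hydroxyl group and a double bond to the chlorine-bearing C1.

Electronic energies in the gas phase, barriers from the reactant at its lowest located minimum; both levels on geometries from B3LYP-D3(BJ)/def2-SVP. This step's barrier reads 20.5 kcal/mol at B3LYP/def2-SVP and 18.0 kcal/mol at B3LYP-D3(BJ)/def2-SVP, a move by -2.5 kcal/mol. The 130 steps of its class computed alike show -1.5 kcal/mol in the median for that change, eight of ten between -2.3 kcal/mol and -0.6 kcal/mol: this step lies under the lower end of that span. In eight of ten or more of these steps the class's median, added to the barrier at B3LYP/def2-SVP, gave the barrier at B3LYP-D3(BJ)/def2-SVP to within 0.9 kcal/mol: on a next step of the class computed alike allow for that much. For this step the sum is 19.0 kcal/mol and the barrier at B3LYP-D3(BJ)/def2-SVP 18.0 kcal/mol: 1.0 kcal/mol apart, outside the allowance; with nothing added the two barriers lie 2.5 kcal/mol apart; this step is one of the 130 steps counted.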